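The forecaster thought first of an open chain of four atoms that would pinch shut into two fused three-membered rings. What can be read off the drawings themselves? The reactant is `[H]/[N:2]=[CH:5]\[CH:7]=[C:8]=O`, the product `O=[C:8]1[CH:7]2[NH:2][CH:5]12`. Between them C5-C8 forms and C7-N2 forms. In the product one three-membered ring holds N2, C5 and C7, the other holds C5, C7 and C8, and the oxygen remains on C8.

How would the electrons help? The forecaster reasoned that C8 and C5 are both electrophilic sites and would have to pair with each other. It reasoned that N2 and C7 are both nucleophilic and would likewise be forced on one another. No polar assistance was therefore expected at the transition state. The forecaster judged that the product would lie far above the reactant in energy, since it pictured two small fused rings, one with a carbonyl carbon in it and one with a nitrogen. From that it inferred that the transition state should be late, with both forming bonds rather short. The forecaster expected C7-N2 to be the shorter of the two, because it thought the nitrogen more nucleophilic and more accessible than the two carbons. The barrier was expected to be very high.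

What has to be known before any of this can be weighed? Whose numbers they are and how they were obtained.

Bond orders (Wiberg, IAO basis) and IAO charges are ours, at B3LYP-D3(BJ)/def2-SVP on the geometries of the RGD1 data set. The saddle point and the energies are that set's own: electronic energies at B3LYP-D3/TZVP in the gas phase, each side as the set optimised it. The set assigned the saddle point to this reaction with a trained classifier, and it reports no path followed from it at a DFT level.

The opening question is how close C5 and C8 stand at the saddle point, where the reacting atoms form a ring of four. The optimised geometry has C5-C8 at 1.63 Å at the transition state. The forecast of 2.05 Å for C5-C8 is 0.42 Å longer than the calculated value. And the opposite side of that ring? There the distance appears as C7-N2 at 2.02 Å. On this second contact, the forecast of 1.90 Å for C7-N2 is 0.12 Å shorter than the calculated value and counts as a hit. But the guess that C7-N2 would be the shorter of the two forming bonds does not hold.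

A distance alone does not say how much bonding there is, and bond orders speak to that. On the share each new bond has reached: C5-C8 has made 67% of its change in bond order, and C7-N2 has made 47% of its change in bond order. What of the two multiple bonds that are used up? The analysis shows C7-C8 with a bond order of 1.38 and C5-N2 with a bond order of 1.40. One figure for both new bonds is also available: the two forming bonds have made 57% of their change in bond order on average. Where does that place the saddle point between the two sides? The blind forecast that the transition state would be late does not hold: the saddle point is central.

Now the energies. How do the two sides compare? The calculation gives a 48.5 kcal/mol reaction energy. For the way back there is a reverse barrier of 32.6 kcal/mol above the product. How high is the forward climb? It comes out as a barrier above the reactant that comes to 81.1 kcal/mol. Regarding that height, the blind forecast of 58.0 kcal/mol for the barrier lies 23.1 kcal/mol under the calculated value.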